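`O=[C:9]=[CH:5]F.CC(C)[CH:3]=[O:7]`

One position changes in this series: the group on C5. Seven groups are tried there: fluoro, bromo, methyl, isopropyl, trifluoromethyl, methylthio and ethyl. The other reactant is the same aldehyde each time, `CC(C)C=O`. For a synthetic chemist this is a plain substituent swap, and the drawn structures say a good deal before any energy comes in.

Take the fluoro member as the model: `O=[C:9]=[CH:5]F.CC(C)[CH:3]=[O:7]>>CC(C)[C@H:3]1[C@H:5](F)[C:9](=O)[O:7]1`. Two new bonds form, C5-C3 and C9-O7. C5-C9 and C3-O7 each drop to a single bond. The product, `CC(C)[C@@H:3]1[O:7][C:9](=O)[C@H:5]1F`, is a four-membered ring of three carbons and one oxygen. Every member makes this same kind of ring. The isopropyl group of the aldehyde ends up on C3, next to O7, in all seven.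

What differs sits right on a reacting atom. Each group is bonded directly to C5, which keeps its one hydrogen, while C9 carries only its oxygen. By the atom bonded to C5, the members fall into three sets. Fluoro and bromo put a halogen there, as in `O=C=CBr`. Methylthio puts a sulfur there, as in `CSC=C=O`. Methyl, ethyl, isopropyl and trifluoromethyl put a carbon there, and in `O=C=CC(F)(F)F` that carbon bears three fluorines.

How high is the climb for each member? And which other quantity changes along with it: the energy of the whole reaction, the length of a new bond, or the charge on C5? These can be taken one at a time.

What follows is electronic energy at ωB97M-V/def2-TZVP on geometries from B3LYP-D3(BJ)/def2-SVP in the gas phase wherever nothing else is named, with each barrier counted from the separated molecules. Start with the two halogens: in the calculation, the barrier in electronic energy above the separated molecules at ωB97M-V/def2-TZVP//B3LYP-D3(BJ)/def2-SVP in the gas phase for the bromo member, 17.7 kcal/mol, is higher than that for the fluoro member, 11.3 kcal/mol. Among the groups bonded through carbon, the barrier in electronic energy above the separated molecules at ωB97M-V/def2-TZVP//B3LYP-D3(BJ)/def2-SVP in the gas phase for the methyl member, 22.5 kcal/mol, and that for the isopropyl member, 22.2 kcal/mol, are about the same. Now a carbon group beside the sulfur group: the barrier in electronic energy above the separated molecules at ωB97M-V/def2-TZVP//B3LYP-D3(BJ)/def2-SVP in the gas phase for the trifluoromethyl member, 21.3 kcal/mol, and that for the methylthio member, 21.2 kcal/mol, are about the same. That leaves a barrier of 22.6 kcal/mol in electronic energy above the separated molecules at ωB97M-V/def2-TZVP//B3LYP-D3(BJ)/def2-SVP in the gas phase for the ethyl member. Across all seven, the calculation spans a range of 11.3 kcal/mol between the lowest and the highest value of the barrier in electronic energy above the separated molecules at ωB97M-V/def2-TZVP//B3LYP-D3(BJ)/def2-SVP in the gas phase in the series.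

Now the reaction energy, from the separate reactants to the separate product. In rising order of the reaction energy in electronic energy between the separate, relaxed molecules of the two sides at ωB97M-V/def2-TZVP//B3LYP-D3(BJ)/def2-SVP in the gas phase: the fluoro member, -45.8 kcal/mol; the bromo member, -37.7 kcal/mol; the isopropyl member, -36.2 kcal/mol, and the ethyl member, -35.7 kcal/mol, and the methyl member, -35.5 kcal/mol, about the same; the trifluoromethyl member, -33.8 kcal/mol, and the methylthio member, -33.0 kcal/mol, about the same. Does the reaction energy go along with the barrier here? Among the seven members, in eleven of the fifteen pairs that differ in both, the lower barrier in electronic energy above the separated molecules at ωB97M-V/def2-TZVP//B3LYP-D3(BJ)/def2-SVP in the gas phase goes with the lower reaction energy between the separate, relaxed molecules of the two sides, in the other four with the higher: the two do not go one way together.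

Now to the transition states themselves. By bond order is meant the Wiberg bond order in the IAO basis, by charge the IAO charge, at B3LYP-D3(BJ)/def2-SVP. How far apart are C5 and C3 at that point? In rising order of the length of C5-C3 at the transition state: the trifluoromethyl member, 2.33 Å; the isopropyl member, 2.37 Å, and the bromo member, 2.39 Å, and the ethyl member, 2.40 Å, and the methyl member, 2.40 Å, about the same; the fluoro member, 2.46 Å; the methylthio member, 2.50 Å. Does this distance go along with the barrier? Among the seven members, in eight of the twelve pairs that differ in both, the lower barrier in electronic energy above the separated molecules at ωB97M-V/def2-TZVP//B3LYP-D3(BJ)/def2-SVP in the gas phase goes with the longer C5-C3 distance at the transition state, in the other four with the shorter: the two do not go one way together; in three further pairs the barrier differs though that distance does not.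

Now the other new bond, C9-O7, in the methylthio member. The transition state of the methylthio member is early, with C9-O7 at 1.67 Å at the transition state of the methylthio member. C9-O7 is further along than C5-C3 at the transition state of the methylthio member. Elsewhere in the series, the transition state of the trifluoromethyl member is central, and the transition state of the fluoro member is early.

The group sits on C5, and the charge on that atom is the next thing to look at. What charge does C5 carry at the transition state? In rising order of the charge on C5 at the transition state: the methylthio member, -0.45 e; the bromo member, -0.40 e, and the trifluoromethyl member, -0.39 e, about the same; the ethyl member, -0.31 e, and the isopropyl member, -0.31 e, and the methyl member, -0.30 e, about the same; the fluoro member, -0.05 e. Does this charge go along with the barrier? Among the seven members, in seven of the fourteen pairs that differ in both, the lower barrier in electronic energy above the separated molecules at ωB97M-V/def2-TZVP//B3LYP-D3(BJ)/def2-SVP in the gas phase goes with the more negative charge on C5 at the transition state, in the other seven with the less negative: the two do not go one way together; in one further pair the barrier differs though that charge does not.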